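`C1CO[B:8]([CH2:1][C:3]#[CH:6])O1.C1COC([CH:9]=[O:7])O1`

Six atoms make up the ring in which the bonds change: B8, C1, C3, C6, C9 and O7. Going round it, B8 is bonded to C1, C1 to C3, C3 to C6 and, in the other molecule, C9 to O7; the two links still to be made are C6 to C9 and O7 to B8. The step as drawn is `C1CO[B:8]([CH2:1][C:3]#[CH:6])O1.C1COC([CH:9]=[O:7])O1>>C1COC([C@@H:9]([CH:6]=[C:3]=[CH2:1])[O:7][B:8]2OCCO2)O1`. The step drawn here, read from left to right, is a propargylboration of an aldehyde, in which the far end of the triple bond takes the carbonyl carbon over a ring of six.

In the boron compound `[CH:6]#[C:3][CH2:1][B:8]1OCCO1`, C1 is a methylene carbon standing between B8 and the triple bond, and C6 is the open end of that triple bond. In the aldehyde `[O:7]=[CH:9]C1OCCO1`, C9 and O7 are the carbonyl pair. Both molecules carry a five-membered ring with two oxygens in it, and both rings come through the step as drawn. Reading across the arrow, C6-C9 forms, B8-O7 forms and C1-B8 breaks. O7-C9 drops to a single bond, C3-C1 rises to a double bond, and C6-C3 is drawn triple on the left and double on the right. That gives `[CH2:1]=[C:3]=[CH:6][C@@H:9]([O:7][B:8]1OCCO1)C1OCCO1`, where boron is bonded to O7 and C9 carries the chain of C6, C3 and C1 with its two adjoining double bonds.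

Now for the computed path. Energies are given in electronic energy at B3LYP-D3(BJ)/def2-SVP in the gas phase and a barrier is counted from the complex of the two partners, unless something else is named. Bond orders are Wiberg bond orders in the IAO basis and charges are IAO charges. The bonds to watch are C6-C9, B8-O7 and C1-B8. In the calculation, 2% of the way along the stretch of the path in which the bonds change, the electronic energy at B3LYP-D3(BJ)/def2-SVP in the gas phase lies 3.0 kcal/mol above the complex of the two partners; C6-C9 measures 2.99 Å (bond order 0.02), B8-O7 measures 2.22 Å (0.16), C1-B8 measures 1.59 Å (0.92).

Where on this path does the transition state lie? The transition state is reached at 57% of the stretch of the path in which the bonds change. How high is the climb to that point? The calculation gives a 9.0 kcal/mol barrier at B3LYP-D3(BJ)/def2-SVP in the gas phase, in electronic energy, above the complex of the two partners. Beside it stands a 10.7 kcal/mol barrier at ωB97M-V/def2-TZVP//B3LYP-D3(BJ)/def2-SVP in the gas phase, in electronic energy, above the complex of the two partners.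

How far have C6-C9, B8-O7 and C1-B8 moved at that point? At the transition state the three forming and breaking bonds stand, on average, at 37% of their change in bond order; under 40% counts as early and over 60% as late, so it is early; the per cent of the stretch measures something else, the place on the way. Of the two new bonds, which has come further there? At the transition state, C6-C9 is less advanced than B8-O7.

Do B8-O7 and C1-B8 change side by side, or one behind the other? Along the path C1-B8 lags behind B8-O7. B8-O7 is half changed at 44% of the stretch of the path in which the bonds change, and C1-B8 is half changed at 71% of that stretch.

Now go back to C6-C9 and C1-B8, the two bonds at the carbon end of the ring. On the computed path, 74% of the way along the stretch of the path in which the bonds change, the electronic energy at B3LYP-D3(BJ)/def2-SVP in the gas phase lies 0.1 kcal/mol above the complex of the two partners; C6-C9 measures 1.82 Å (bond order 0.69), B8-O7 measures 1.45 Å (0.89), C1-B8 measures 1.91 Å (0.41). The path goes on beyond the point at 74% of that stretch: the energy there is still 39.9 kcal/mol above the minimum at the product end of the path. The step as a whole has a -39.8 kcal/mol reaction energy at B3LYP-D3(BJ)/def2-SVP in the gas phase, in electronic energy, between the minima at the two ends of the path.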